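Bonds to track in `C[S@@:1](=O)[O:5][CH2:4][C:7](c1ccccc1Cl)=[CH2:2]>>C[S@:1](=O)([CH2:2][C:7](c1ccccc1Cl)=[CH2:4])=[O:5]`: C2-S1 has to be made and C4-O5 has to be broken. As drawn, from left to right, this step is a [2,3] rearrangement of an allyl sulfinate to an allyl sulfone. On the left stands `[CH2:2]=[C:7]([CH2:4][O:5][S@@:1](C)=O)c1ccccc1Cl`. Its S1 carries a methyl group, a doubly bonded oxygen, a lone pair and O5, and S1 is drawn as a stereocentre. O5 links S1 through single bonds to the methylene carbon C4. C4 is bonded to C7, which bears an ortho-chlorophenyl ring and a double bond to the terminal methylene carbon C2. On the right stands `[CH2:4]=[C:7]([CH2:2][S:1](C)(=O)=[O:5])c1ccccc1Cl`. Here S1 has four partners: the methyl group, the oxygen that was doubly bonded to it on the left, O5 and the methylene carbon C2. Three further bonds change as drawn: O5-S1 rises to a double bond, C2-C7 drops to a single bond and C7-C4 rises to a double bond. The three-carbon unit is bonded through C4 on the left and through C2 on the right. S1, O5, C4, C7 and C2 are the reacting atoms, and at the transition state they form a ring of five atoms. Reaction energies are differences between the reactant and the product, each at its lowest located minimum; only the level of the energy changes: the geometries are those of B3LYP-D3(BJ)/def2-SVP; electronic energies in the gas phase are used throughout. This step's reaction energy reads 2.3 kcal/mol at B3LYP-D3(BJ)/def2-SVP and -11.5 kcal/mol at ωB97M-V/def2-TZVP, a shift of -13.8 kcal/mol; the two levels give the reaction energy opposite signs. Over 97 counted steps of this class, the shift has its median at -14.6 kcal/mol; -15.5 kcal/mol to -13.5 kcal/mol holds eight of ten; this step is among those counted and lies inside that span. As to a further step of the class, its reaction energy at B3LYP-D3(BJ)/def2-SVP less 14.6 kcal/mol stands for the one at ωB97M-V/def2-TZVP, with a margin of 1.1 kcal/mol, as far as that span reaches from the median; what the margin covers is the shift's spread among the counted steps, not the error of either level. For this step the rule yields 2.3 kcal/mol less 14.6 kcal/mol, that is -12.3 kcal/mol, where ωB97M-V/def2-TZVP gives -11.5 kcal/mol, a gap of 0.8 kcal/mol, inside the margin.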